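Let us start with what sits where in `Fc1ccccc1/[CH:7]=[CH:5]\[O:9][CH2:8][C:3]#[CH:4]>>Fc1ccccc1[C@H:7]([CH:4]=[C:3]=[CH2:8])[CH:5]=[O:9]`. C7 carries a phenyl ring with a fluorine ortho to the point of attachment, and C7 is double-bonded to C5. C5 holds O9, O9 holds the methylene carbon C8, and C8 holds C3, the inner carbon of a terminal alkyne that ends in C4. Across the drawing, C7-C4 forms and O9-C8 breaks. C5-O9 rises to a double bond, C8-C3 rises to a double bond, C3-C4 drops from a triple to a double bond, and C7-C5 drops to a single bond.

As drawn, from left to right, this step is a propargyl Claisen-type [3,3]-sigmatropic rearrangement to an allene.

From these structures we would expect the ring on C7 to lose its conjugation with the vinyl ether as C7 turns tetrahedral, and that should raise the climb a little. The forecaster reasoned that the same ring should ease the climb by supporting partial radical or cationic character at C7. It reasoned that the linear alkyne would have to bend toward the ring and that this should make the climb harder than for an allyl analogue. For the overall change the forecaster argued that forming a carbonyl from an enol ether should pay well. Against that it expected the cumulated allene and the lost aryl conjugation to give some back, and it judged the step clearly downhill but less so than for an allyl analogue.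

At the transition state the reacting atoms form a ring of six atoms. How high does that saddle point stand? What follows is electronic energy at ωB97M-V/def2-TZVP on geometries from B3LYP-D3(BJ)/def2-SVP in the gas phase wherever nothing else is named, with each barrier counted from the reactant at its lowest located minimum. The calculation gives a barrier of 32.3 kcal/mol in electronic energy above the reactant at its lowest located minimum at ωB97M-V/def2-TZVP//B3LYP-D3(BJ)/def2-SVP in the gas phase. The blind forecast of 31.0 kcal/mol for the barrier in electronic energy above the reactant at its lowest located minimum at ωB97M-V/def2-TZVP//B3LYP-D3(BJ)/def2-SVP in the gas phase came out 1.3 kcal/mol too low, which counts as a hit.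

Now we walk through the kinds of energy on the board. Zero-point energy comes next, with a barrier of 30.3 kcal/mol in electronic energy with zero-point energy above the reactant at its lowest located minimum at ωB97M-V/def2-TZVP//B3LYP-D3(BJ)/def2-SVP in the gas phase. Enthalpy brings us to a barrier of 29.9 kcal/mol in enthalpy above the reactant at its lowest located minimum at ωB97M-V/def2-TZVP//B3LYP-D3(BJ)/def2-SVP in the gas phase. For the free energy we write a barrier of 32.1 kcal/mol in free energy (harmonic, 1 atm) above the reactant at its lowest located minimum at ωB97M-V/def2-TZVP//B3LYP-D3(BJ)/def2-SVP in the gas phase.

The treatment of low modes after Grimme places each vibration's entropy between that of a harmonic oscillator and that of a free rotor, the softer the vibration the closer to the rotor, while zero-point energy and enthalpy stay harmonic. That treatment yields a barrier of 31.3 kcal/mol in free energy (low modes after Grimme, 1 atm) above the reactant at its lowest located minimum at ωB97M-V/def2-TZVP//B3LYP-D3(BJ)/def2-SVP in the gas phase.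

Then we change the standard state. The harmonic treatment now has a barrier of 32.1 kcal/mol in free energy (harmonic, 1 M) above the reactant at its lowest located minimum at ωB97M-V/def2-TZVP//B3LYP-D3(BJ)/def2-SVP in the gas phase. The Grimme treatment now has a barrier of 31.3 kcal/mol in free energy (low modes after Grimme, 1 M) above the reactant at its lowest located minimum at ωB97M-V/def2-TZVP//B3LYP-D3(BJ)/def2-SVP in the gas phase.

Where does the step lead? We write down a reaction energy of -19.2 kcal/mol in electronic energy between the minima at the two ends of the path at ωB97M-V/def2-TZVP//B3LYP-D3(BJ)/def2-SVP in the gas phase. Beside it we note a reaction energy of -18.9 kcal/mol in electronic energy between the minima at the two ends of the path at B3LYP-D3(BJ)/def2-SVP in the gas phase. We add a reaction energy of -19.4 kcal/mol in electronic energy between the separate, relaxed molecules of the two sides at ωB97M-V/def2-TZVP//B3LYP-D3(BJ)/def2-SVP in the gas phase. The blind forecast of -15.0 kcal/mol for the reaction energy in electronic energy between the separate, relaxed molecules of the two sides at ωB97M-V/def2-TZVP//B3LYP-D3(BJ)/def2-SVP in the gas phase came out 4.4 kcal/mol too high.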